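`C=C([C:7](C)=[O:9])/[C:10](O)=[CH:6]\[OH:2]`

Question: from the common starting structure `C=[C:5]([C:7](C)=O)/[C:10](O)=[CH:6]\O`, which of two rearrangements has which barrier, and how do their transition states differ?

Start with what is drawn. C5 carries a terminal methylene group, the acetyl carbon C7 and the enol carbon C10. C10 bears a hydroxyl group and is doubly bonded to C6, and C6 carries the second hydroxyl group, O2 with its hydrogen H2. C7 is doubly bonded to the ketone oxygen O9.

On path 1, `C=[C:5]([C:7](C)=O)/[C:10](O)=[CH:6]\O>>C=[C:5]=[C:10](O)[CH:6](O)[C:7](C)=O`, the acetyl group moves. C7-C6 forms and C7-C5 breaks. C10-C5 rises to a double bond and C10-C6 drops to a single bond, leaving an allene. The reacting atoms form a ring of four atoms at the transition state.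

On path 2, `C=C([C:7](C)=[O:9])/[C:10](O)=[CH:6]\[OH:2]>>C=C1[C:7](C)([OH:9])[C:10]1(O)[CH:6]=[O:2]`, C10-C7 forms and closes a three-membered carbon ring that keeps the methylene group outside it. O9-H2 forms and O2-H2 breaks. C6-O2 rises to a double bond, and C10-C6 and C7-O9 each drop to a single bond. Here the reacting atoms form a ring of six atoms at the transition state.

From the structures alone, the forecaster reasoned that the acetyl shift would have to pass through a bridged arrangement with the old bond largely gone and the new one hardly made. It thought that bending the chain and building an allene from the enol should be costly. For the other path, the forecaster pictured an aldol-type addition helped by the hydrogen transfer within a comfortable six-membered arrangement, and it expected the closing of the small ring to be the penalty. The forecaster judged that path 2 would have the lower barrier, with some gap between the two.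

For what follows, energies are given in electronic energy at ωB97M-V/def2-TZVP//B3LYP-D3(BJ)/def2-SVP in the gas phase, unless something else is named, and a barrier is counted from the minimum at the reactant end of the path. The ranking: the blind forecast that path 2 would have the lower barrier holds: the barrier in electronic energy above the minimum at the reactant end of the path at ωB97M-V/def2-TZVP//B3LYP-D3(BJ)/def2-SVP in the gas phase on path 2, 30.3 kcal/mol, is lower than that on path 1, 66.0 kcal/mol. As to the size of the difference, the blind forecast of 10.0 kcal/mol for the gap by which path 2 would lie below the other, both barriers taken in electronic energy above the minimum at the reactant end of the path at ωB97M-V/def2-TZVP//B3LYP-D3(BJ)/def2-SVP in the gas phase, came out 25.7 kcal/mol too small. The calculation finds that the barrier in electronic energy above the minimum at the reactant end of the path at ωB97M-V/def2-TZVP//B3LYP-D3(BJ)/def2-SVP in the gas phase of path 2 lies 35.7 kcal/mol below that of path 1. Of the two, path 2 is favoured over path 1, of the paths computed.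

What lies at the far end of each path? There, the reaction energy in electronic energy between the minima at the two ends of the path at ωB97M-V/def2-TZVP//B3LYP-D3(BJ)/def2-SVP in the gas phase on path 1, 15.2 kcal/mol, is lower than that on path 2, 24.9 kcal/mol.

Now the transition states, one question at a time; by bond order is meant the Wiberg bond order in the IAO basis, at B3LYP-D3(BJ)/def2-SVP. How far along is path 1? C7-C6 has covered 71% of the way to its product bond order at the transition state of path 1, and C7-C5 has covered 40% of the way to its product bond order. At the transition state of path 1, C7-C6 is further along than C7-C5. The forecaster's guess that the old bond would be largely gone and the new one hardly made does not hold. On average the two forming and breaking bonds stand at 56% of their change in bond order at the transition state of path 1, and the transition state of path 1 is central.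

How far along is path 2? C10-C7 has covered 63% of the way to its product bond order at the transition state of path 2, O9-H2 has covered 87% of the way to its product bond order, and O2-H2 has covered 88% of the way to its product bond order. For the hydrogen transfer, at the transition state of path 2, O2-H2 and O9-H2 are about equally far along. Set against the carbon-carbon bond, at the transition state of path 2, O9-H2 is further along than C10-C7. On average the three forming and breaking bonds stand at 79% of their change in bond order at the transition state of path 2, and the transition state of path 2 is late.

How evenly do the bonds change on each path? In the optimised saddle points, the synchronicity at the transition state of path 2, 0.90, is larger than that at the transition state of path 1, 0.72.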